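`FC(F)[C:9](COC/[CH:7]=[CH:6]/[CH:5]=[CH2:2])=[CH2:4]`

Reading this as I would any substrate on my desk, I start with what hangs on the reacting carbons. C9 carries a difluoromethyl group and a methylene of the tether, and it is double-bonded to C4, a methylene end with nothing else on it. From C9 the tether runs through that methylene, the ether oxygen and a further methylene to C7. C7 holds one hydrogen and starts a diene, C7, C6, C5, C2, which stops at C2, another methylene end. So the difluoromethyl group stands right on a reacting carbon, and the ether oxygen has one methylene between it and each of C7 and C9.

The whole change as drawn is `FC(F)[C:9](COC/[CH:7]=[CH:6]/[CH:5]=[CH2:2])=[CH2:4]>>FC(F)[C@@:9]12COC[C@@H:7]1[CH:6]=[CH:5][CH2:2][CH2:4]2`. As drawn, from left to right, this step is an intramolecular Diels-Alder reaction. Two bonds form, C2-C4 and C7-C9. C5-C6 rises to a double bond, and C2-C5, C6-C7 and C4-C9 each drop to a single bond. The product as drawn carries a five-membered ring with the ether oxygen in it, fused to a six-membered ring with one double bond, and the difluoromethyl group sits on a ring-fusion carbon.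

Now the path itself, and a word on the numbers for what comes. Here, unless something else is named, barriers are counted from the minimum at the reactant end of the path and given in electronic energy, in the gas phase, at B3LYP-D3(BJ)/def2-SVP. Likewise, bond orders are Wiberg bond orders in the IAO basis.

Watch C2 and C4, and C7 and C9: 23% of the way along the stretch of the path in which the bonds change, the electronic energy at B3LYP-D3(BJ)/def2-SVP in the gas phase lies 12.5 kcal/mol above the minimum at the reactant end of the path; C2-C4 measures 2.47 Å (bond order 0.15), C7-C9 measures 2.52 Å (0.11).

Where does the transition state lie? The transition state is reached at 44% of the stretch of the path in which the bonds change.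

How high is the barrier for a chemist planning this ring closure? The calculation gives a barrier that comes to 16.2 kcal/mol in electronic energy above the minimum at the reactant end of the path at B3LYP-D3(BJ)/def2-SVP in the gas phase. Beside it stands a barrier that comes to 20.8 kcal/mol in electronic energy above the minimum at the reactant end of the path at ωB97M-V/def2-TZVP//B3LYP-D3(BJ)/def2-SVP in the gas phase.

How far have the two forming bonds come at the transition state? At the transition state the two forming bonds stand, on average, at 33% of their change in bond order; under 40% counts as early and over 60% as late, so it is early; the per cent of the stretch measures something else, the place on the way. The ring fusion at the transition state is cis. The path runs in one stage.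

Look once more at C2-C4 and C7-C9: 50% of the way along the stretch of the path in which the bonds change, the electronic energy at B3LYP-D3(BJ)/def2-SVP in the gas phase lies 15.5 kcal/mol above the minimum at the reactant end of the path; C2-C4 measures 2.12 Å (bond order 0.50), C7-C9 measures 2.28 Å (0.37). The point at 50% of that stretch is not the path's end: its energy stands 56.5 kcal/mol above the minimum at the product end of the path. The step as a whole has a -41.0 kcal/mol reaction energy in electronic energy between the minima at the two ends of the path at B3LYP-D3(BJ)/def2-SVP in the gas phase.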